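Student: How high is the barrier when the formyl group of this amino aldehyde moves to the far end of the vinyl group, and what does the transition state look like?

Tutor: Let us begin with what a forecaster had in hand before any number existed. It saw the reactant `C=C[C@@](C)(N)C=O`, the product `C/C(N)=C\CC=O`, the labelled reaction `C[C@:8](N)([CH:4]=O)[CH:9]=[CH2:1]>>C/[C:8](N)=[CH:9]\[CH2:1][CH:4]=O`, and the list of bonds that change. It saw no energy, no length and no bond order. What anyone can read from the drawing is this. C8 is a carbon with four different neighbours: a methyl group, an amino group, the formyl carbon C4 and the vinyl carbon C9. C9 is doubly bonded to the terminal carbon C1. In the product the formyl carbon sits on C1. The C8-C4 bond breaks and the C4-C1 bond forms. C8-C9 rises to a double bond, and C9-C1 drops to a single bond. The reacting atoms C4, C8, C9 and C1 close a ring of four atoms at the transition state.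

From there the forecaster reasoned as follows. It pictured the formyl carbon as only weakly attached to both ends of the three-carbon unit at the transition state, so that both partial bonds should be stretched. The forecaster thought that the amino group on C8 would stabilise whatever spin or charge collects at that carbon. It reasoned that the carbonyl would likewise stabilise the migrating fragment. The forecaster judged the step to be energy-releasing, which should push the transition state toward the reactant side. It argued that the two stretched bonds would nevertheless be alike in length, and it concluded that the transition state would be central. The breaking bond was expected to be the longer of the two. For the barrier, the forecaster assumed that shifts of this kind are costly, but it expected the amino group and the loss of the fully substituted carbon to reduce the cost.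

Now to the calculation, starting with geometry. The bond that has to go starts out ordinary, with C8-C4 measuring 1.54 Å at the reactant end of the path. At the saddle point the optimised structure has C8-C4 measuring 2.11 Å at the transition state. On this distance, the forecast of 2.25 Å for C8-C4 was 0.14 Å too long, which counts as a hit. The new bond is the next thing to look at, and the same structure shows C4-C1 measuring 2.12 Å. The forecast of 2.15 Å for C4-C1 was 0.03 Å too long, which counts as a hit. When the path is finished, the new bond has settled, with C4-C1 measuring 1.51 Å at the product end of the path.

Lengths alone do not tell how far each bond has come, and for that we need one convention: bond orders are Wiberg bond orders in the IAO basis and charges are IAO charges, at B3LYP-D3(BJ)/def2-SVP. The formyl carbon keeps a bond order of 0.35 for C8-C4 at the transition state and has acquired a bond order of 0.39 for C4-C1. Translated into progress, C8-C4 has covered 63% of the way to its product bond order, whereas C4-C1 has covered 38% of the way to its product bond order. The three-carbon unit carries a bond order of 1.23 for C8-C9 and a bond order of 1.29 for C9-C1. Averaging over the pair that forms and breaks, the two forming and breaking bonds have made 51% of their change in bond order on average. As to where the saddle point lies between the two ends, the blind forecast that the transition state would be central holds: the saddle point is central.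

You also asked about the height, and here a second convention is due: unless something else is named, an energy here is an electronic energy at ωB97M-V/def2-TZVP on geometries from B3LYP-D3(BJ)/def2-SVP in the gas phase, and a barrier is counted from the minimum at the reactant end of the path. Across the two ends of the path the calculation finds a -7.1 kcal/mol reaction energy in electronic energy between the minima at the two ends of the path at ωB97M-V/def2-TZVP//B3LYP-D3(BJ)/def2-SVP in the gas phase. The climb was evaluated with three functionals on one set of geometries. The functional of the geometry optimisation itself yields a 57.6 kcal/mol barrier in electronic energy above the minimum at the reactant end of the path at B3LYP-D3(BJ)/def2-SVP in the gas phase. A second functional with the triple-zeta basis returns a 59.8 kcal/mol barrier in electronic energy above the minimum at the reactant end of the path at M06-2X/def2-TZVP//B3LYP-D3(BJ)/def2-SVP in the gas phase. The reference functional of this answer arrives at a 62.3 kcal/mol barrier in electronic energy above the minimum at the reactant end of the path at ωB97M-V/def2-TZVP//B3LYP-D3(BJ)/def2-SVP in the gas phase. Against that number, the blind forecast of 32.0 kcal/mol for the barrier in electronic energy above the minimum at the reactant end of the path at ωB97M-V/def2-TZVP//B3LYP-D3(BJ)/def2-SVP in the gas phase was 30.3 kcal/mol too low.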